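The propanoyl member: `CCC(=O)[C:6]1=[CH:4][O:7][C:3]1(C)C>>CCC(=O)[C:6]([CH:4]=[O:7])=[C:3](C)C`. The (trimethylsilyl)methyl member: `C[Si](C)(C)C[C:6]1=[CH:4][O:7][C:3]1(C)C>>C[Si](C)(C)C[C:6](=[C:3](C)C)[CH:4]=[O:7]`.

Read from left to right, both reactions drawn here are of one class: each is a four-electron ring opening of a 2H-oxete.

The core stays the same in the propanoyl member and the (trimethylsilyl)methyl member: each reactant is built on a four-membered ring of three carbons and one oxygen, with one double bond in the ring. Around this ring, C6 is double-bonded to C4, C4 carries a hydrogen and is joined to O7, O7 is joined to C3, and C3 bears two methyl groups and is joined to C6. In both reactions O7-C3 breaks and the ring opens, with no new bond between atoms that were apart. O7-C4 rises to a double bond, C6-C3 rises to a double bond, and C4-C6 drops to a single bond. The one group that is changed sits directly on C6, a reacting atom in the ring and a neighbour of C3 and C4. In the propanoyl member, C6 carries a propanoyl group through its carbonyl carbon; in the (trimethylsilyl)methyl member, it carries a methylene carbon bearing a trimethylsilyl group. Each product is an open-chain aldehyde: C4 and O7 form the aldehyde group on C6, and C6 is double-bonded to C3, which keeps its two methyl groups. The propanoyl member's product also retains its ketone carbonyl.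

The zero of both barriers is the reactant at its lowest located minimum; a gap is called only where it is larger than 1.0 kcal/mol; the barriers are given in electronic energy, in the gas phase; each structure is the one optimised at B3LYP-D3(BJ)/def2-SVP, whatever the level of its energy.

The propanoyl member's barrier stands at 20.7 kcal/mol and the (trimethylsilyl)methyl member's at 26.8 kcal/mol at B3LYP/def2-SVP, a gap of 6.1 kcal/mol with the propanoyl member as the lower.

At B3LYP-D3(BJ)/def2-SVP, the propanoyl member has a barrier of 19.7 kcal/mol and the (trimethylsilyl)methyl member one of 25.9 kcal/mol: the propanoyl member has the lower barrier, by 6.2 kcal/mol.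

Going from B3LYP/def2-SVP to B3LYP-D3(BJ)/def2-SVP, the barrier of the propanoyl member moves by -1.0 kcal/mol, that of the (trimethylsilyl)methyl member by -0.9 kcal/mol; taken as the (trimethylsilyl)methyl member's barrier less the propanoyl member's, the gap is +6.1 kcal/mol at B3LYP/def2-SVP and +6.2 kcal/mol at B3LYP-D3(BJ)/def2-SVP, a move of 0.1 kcal/mol.

For the 367 pairs counted in this class, which 263 reactions make up, a single barrier moves by a median of 0.5 kcal/mol, the gap of a pair by a median of 0.2 kcal/mol, signs left aside; eight of ten gaps stay within 0.4 kcal/mol; 293 of the pairs have a gap that is called at B3LYP/def2-SVP: at B3LYP-D3(BJ)/def2-SVP the order is kept in 289 of these, turned round in none and too close to call in 4; this pair is one of those counted.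

Should a further pair of this class come up, the estimate of the gap at B3LYP-D3(BJ)/def2-SVP is the gap at B3LYP/def2-SVP, to within 0.4 kcal/mol in eight cases of ten; the barriers themselves move at least twice as far: 0.5 kcal/mol in the median against 0.2 kcal/mol; these numbers are on the change of level alone, not on how true either level is.

The gap of this pair moves by 0.1 kcal/mol, which lies within the 0.4 kcal/mol that covers eight cases of ten; the propanoyl member has the lower barrier at B3LYP/def2-SVP and at B3LYP-D3(BJ)/def2-SVP alike: the order holds.

How often such an estimate holds was counted on some computed cases of the class; for further cases it may hold less often.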